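In `COc1cccc([C@H:5]([CH:6]=[CH2:1])[S:7][C:3]#[N:8])c1>>COc1cccc(/[CH:5]=[CH:6]/[CH2:1][N:8]=[C:3]=[S:7])c1`, the stereocentre C5 carries one hydrogen, a phenyl ring with a methoxy group in the meta position, a vinyl group made up of C6 and the terminal methylene C1, and the sulfur S7. C6 carries one hydrogen, and C1 carries two. S7 links C5 to C3, and C3 is joined to the terminal nitrogen N8 by a triple bond; C3 and N8 carry no further groups. The reactant is a thiocyanate whose sulfur stands on a carbon next to an alkene. In the rearrangement, the reacting atoms form a ring of six atoms at the transition state: S7, C3, N8, C1, C6 and C5, in that sequence. On one side of this ring N8-C1 forms, and on the other S7-C5 breaks. Between them, C3-S7 rises to a double bond, N8-C3 goes from a triple to a double bond, C5-C6 rises to a double bond, and C6-C1 drops to a single bond. The product is an isothiocyanate in which C1 now bears the nitrogen N8, and C5, no longer a stereocentre, bears the phenyl ring on an alkene drawn in the (E) form.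

We have computed 35 reactions of this reaction's class ourselves and counted them into a card (the numbers of one class's reactions, counted together); as drawn, each of them is a [3,3]-sigmatropic rearrangement of an allylic cyanate or thiocyanate to an isocyanate or isothiocyanate; they all start from an allyl thiocyanate; of each the card counts the path that forms the new stereogenic double bond in the (E) form. Energies are electronic energies at ωB97M-V/def2-TZVP//B3LYP-D3(BJ)/def2-SVP in the gas phase; a barrier counts from the minimum at the reactant end of the path. The card's median barrier is 22.8 kcal/mol, and eight of ten of its barriers lie between 22.5 kcal/mol and 25.4 kcal/mol. Tried on its own members, each left out in turn, the median of the others misses the calculated barrier by 1.0 kcal/mol on the mean; 74% of these estimates lie within two kcal/mol. The estimate for this reaction is 22.8 kcal/mol: the median of the members beside it. 22.8 kcal/mol is the barrier from this reaction's own calculation. Of the card's barriers eight in ten fill a range, and this one lies inside it. Estimate and calculation agree to the tenth, where the card's mean error is 1.0 kcal/mol. At the saddle point, N8-C1 measures 2.16 Å to 2.25 Å in eight of ten of the card's reactions, 2.24 Å by the card's estimate and 2.24 Å in the calculation; S7-C5 measures 2.60 Å to 2.69 Å in eight of ten of the card's reactions, 2.65 Å by the card's estimate and 2.69 Å in the calculation.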